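`CC(=O)[C:1]1=[CH:3][CH:6]=[CH:7][C@H:5]1[Si:8](C)(C)C>>CC(=O)[C:1]1([Si:8](C)(C)C)[CH:3]=[CH:6][CH:7]=[CH:5]1`

`C[Si:8](C)(C)[C@@H:5]1[CH:7]=[CH:6][CH:3]=[C:1]1F>>C[Si:8](C)(C)[C:1]1(F)[CH:5]=[CH:7][CH:6]=[CH:3]1`

The two reactions shown share their class: either one, taken from left to right as drawn, is a [1,5]-sigmatropic shift of a silyl group around a cyclopentadiene ring.

One group is all that separates the two reactions: the acetyl member has an acetyl group on C1, and the fluoro member has a fluorine atom there. On the left-hand side of each stands a cyclopentadiene ring with a trimethylsilyl group, through its silicon Si8, on C5, the ring neighbour of C1. On the right-hand side stands a cyclopentadiene ring with Si8 on C1. The labels run alike in both members, so one account serves for both. The right-hand side has the new bond Si8-C1, and the bond Si8-C5 is lost. C3-C6 and C5-C7 each rise to a double bond, while C1-C3 and C6-C7 each drop to a single bond. On the left-hand side the changed group sits on C1, next to C5, the carbon that holds the silicon. On the right-hand side it shares C1 with the silicon, so on both sides it stands on an atom whose bonds change.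

Reaction energies are ranked with their signs, the more negative being the lower, and not ranked at 1.0 kcal/mol or less apart; structures are not part of the comparison: reactants and products are the gas-phase ones in both media; both reaction energies are defined alike: the difference between the reactant and the product, each at its lowest located minimum, with the left-hand side subtracted; what is compared throughout is the electronic reaction energy at B3LYP-D3(BJ)/def2-SVP.

Taken in the gas phase, the reaction energy is 5.4 kcal/mol in the acetyl member's case and 8.9 kcal/mol in the fluoro member's; the two differ by 3.5 kcal/mol, with the acetyl member the lower.

In a conductor-like polarizable continuum model of toluene the acetyl member shows a reaction energy of 5.3 kcal/mol, the fluoro member one of 8.6 kcal/mol: the acetyl member is lower in reaction energy by 3.3 kcal/mol.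

Subtracting the acetyl member's reaction energy from the fluoro member's gives the energy of a formal exchange: the fluoro member's reaction forwards, the acetyl member's backwards.

Putting the conductor-like model of toluene in place of the gas phase shifts the acetyl member's reaction energy by -0.1 kcal/mol and the fluoro member's by -0.3 kcal/mol: the difference goes from +3.5 kcal/mol to +3.3 kcal/mol, a change of 0.2 kcal/mol.

For this class the count runs over 127 pairs, which draw on 106 reactions: by size, reaction energies shift by 0.1 kcal/mol in the median and differences change by 0.2 kcal/mol; eight in ten differences change by no more than 0.3 kcal/mol; for the 108 pairs that can be ranked in the gas phase, the ranking in the conductor-like model of toluene is the same in 105, reversed in none and too close to call in 3; that count includes this pair.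

In the case of one more pair from this class, no correction is applied: the difference in the gas phase is taken over in the conductor-like model of toluene, and eight times out of ten that misses by 0.3 kcal/mol or less; in 105 of the 108 ranked pairs the lower member stays the same; here the difference is no steadier than a single reaction energy, whose median shift is 0.1 kcal/mol against 0.2 kcal/mol; the 0.3 kcal/mol reflects how the differences scatter, not how accurate the continuum model is.

Held against that rule, this pair's difference changes by 0.2 kcal/mol, within the rule's 0.3 kcal/mol; and the acetyl member keeps the lower reaction energy from the gas phase to the conductor-like model of toluene.

How often such an estimate holds was counted on some computed cases of the class; for further cases it may hold less often.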